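`Br[c:4]1o[cH:6][cH:3][cH:1]1.c1coc(C[CH:2]=[O:5])c1`

Bromine sits on C4 of the furan ring in `Br[c:4]1[cH:1][cH:3][cH:6]o1`, and the ring oxygen links C4 to C6, which carries a hydrogen. C3 and C1 complete that ring. In `[O:5]=[CH:2]Cc1ccco1` the aldehyde carbon C2 bears a double bond to O5, a hydrogen and a methylene group that leads on to a furan ring of its own. The step as drawn is `Br[c:4]1o[cH:6][cH:3][cH:1]1.c1coc(C[CH:2]=[O:5])c1>>Br[C@:4]12O[C@H:6]([CH:3]=[CH:1]1)[O:5][C@@H:2]2Cc1ccco1`. The step drawn here, read from left to right, is a hetero-Diels-Alder reaction of a diene with a heterodienophile. Two bonds form, C4-C2 and C6-O5, and the reacting atoms make up a ring of six atoms at the endo transition state. In the product C2-O5 drops to a single bond, C4-C1 drops to a single bond, C3-C6 drops to a single bond and C1-C3 rises to a double bond. The old ring oxygen stays bonded to C4 and C6 and becomes a bridge between them.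

The forecaster reasoned that the furan must give up the stabilization of its ring and that the carbon-oxygen double bond would part with its pi component reluctantly. It also judged the aldehyde unactivated and the brominated furan a diene that was not especially rich. The forecaster therefore expected a demanding step. It expected the two new single bonds to outweigh these losses by a slight margin, so that the reaction should end marginally below its start.

For the numbers that follow, unless something else is named, an energy here is an electronic energy at ωB97M-V/def2-TZVP on geometries from B3LYP-D3(BJ)/def2-SVP in the gas phase and a barrier is counted from the separated molecules. The calculation finds a barrier that comes to 21.2 kcal/mol in electronic energy above the separated molecules at ωB97M-V/def2-TZVP//B3LYP-D3(BJ)/def2-SVP in the gas phase. The blind forecast of 31.0 kcal/mol for the barrier in electronic energy above the separated molecules at ωB97M-V/def2-TZVP//B3LYP-D3(BJ)/def2-SVP in the gas phase came out 9.8 kcal/mol too high.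

From where is that climb counted? The reactant end of the path offers a second starting point, with a barrier that comes to 27.0 kcal/mol in electronic energy above the complex of the two partners at ωB97M-V/def2-TZVP//B3LYP-D3(BJ)/def2-SVP in the gas phase. Counted from the complex of the two partners the barrier in electronic energy at B3LYP-D3(BJ)/def2-SVP in the gas phase is 7.2 kcal/mol higher than counted from the separated molecules. One caution: in a basis of this size each partner borrows the other's basis functions once the two are close, which lowers the complex and the transition state by a few kcal/mol against the separated molecules (basis-set superposition).

Now the method changes. Keeping the structures of the saddle point and of the minima on both sides as B3LYP-D3(BJ)/def2-SVP gave them, the barrier in electronic energy above the separated molecules in the gas phase is 20.0 kcal/mol at B3LYP-D3(BJ)/def2-SVP, 18.9 kcal/mol at M06-2X/6-31G(d), 22.7 kcal/mol at M06-2X/def2-TZVP, 16.8 kcal/mol at PBE0-D3(BJ)/def2-SVP and 21.2 kcal/mol at ωB97M-V/def2-TZVP. For the first comparison, from B3LYP-D3(BJ)/def2-SVP to M06-2X/def2-TZVP//B3LYP-D3(BJ)/def2-SVP the barrier, counted from the separated molecules, rises by 2.7 kcal/mol; both barriers are in electronic energy in the gas phase. For the second, from B3LYP-D3(BJ)/def2-SVP to PBE0-D3(BJ)/def2-SVP//B3LYP-D3(BJ)/def2-SVP the barrier, counted from the separated molecules, falls by 3.2 kcal/mol; both barriers are in electronic energy in the gas phase.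

Then comes the medium. For acetonitrile, the barrier, counted from the separated molecules, moves by 0.8 kcal/mol on the way from the gas phase into a conductor-like polarizable continuum model of acetonitrile, at B3LYP-D3(BJ)/def2-SVP, in electronic energy: the two values count as about the same. With the second model of acetonitrile, the barrier, counted from the separated molecules, moves by 0.8 kcal/mol on the way from the gas phase into the SMD (solvation model based on density) continuum model of acetonitrile, at B3LYP-D3(BJ)/def2-SVP, in electronic energy: the two values count as about the same. For toluene, the barrier, counted from the separated molecules, moves by 0.4 kcal/mol on the way from the gas phase into a conductor-like polarizable continuum model of toluene, at B3LYP-D3(BJ)/def2-SVP, in electronic energy: the two values count as about the same. With the second model of toluene, the barrier, counted from the separated molecules, moves by 0.8 kcal/mol on the way from the gas phase into the SMD (solvation model based on density) continuum model of toluene, at B3LYP-D3(BJ)/def2-SVP, in electronic energy: the two values count as about the same.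

Where does the step lead? The path has a 2.9 kcal/mol reaction energy in electronic energy between the minima at the two ends of the path at ωB97M-V/def2-TZVP//B3LYP-D3(BJ)/def2-SVP in the gas phase. It also has a 9.2 kcal/mol reaction energy in electronic energy between the minima at the two ends of the path at B3LYP-D3(BJ)/def2-SVP in the gas phase. The two sides show a -2.9 kcal/mol reaction energy in electronic energy between the separate, relaxed molecules of the two sides at ωB97M-V/def2-TZVP//B3LYP-D3(BJ)/def2-SVP in the gas phase. On the energy of the whole step, the blind forecast of -3.0 kcal/mol for the reaction energy in electronic energy between the separate, relaxed molecules of the two sides at ωB97M-V/def2-TZVP//B3LYP-D3(BJ)/def2-SVP in the gas phase came out 0.1 kcal/mol too low, which counts as a hit.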